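Two bonds have to change in `COC[C:4]#[N+:7][CH-:5][C:10]1=[C:6]([CH3:9])CCC1>>COC/[CH:4]=[N:7]/[CH:5]=[C:10]1/CCC[C:6]1=[CH2:9]`: H9-C4 has to be made and H9-C9 has to be broken. The step drawn here, read from left to right, is a [1,6] shift of hydrogen from a methyl group, cis to the dipole on the far carbon of the vinyl group, to the nitrile carbon of a C-vinyl nitrile ylide, giving a 2-azatriene. What are you looking at on the left? The reactant `COC[C:4]#[N+:7][CH-:5][C:10]1=[C:6]([CH3:9])CCC1` is a nitrile ylide with a formal positive charge on N7 and a formal negative charge on C5. C4 carries a methoxymethyl group, and C5 carries one hydrogen and links N7 to C10. C10 and C6 are the two doubly bonded carbons of a five-membered ring whose other three members are methylene groups, and C6 bears the methyl carbon C9. And on the right? In the product `[CH2:9]=[C:6]1CCC/[C:10]1=[CH:5]/[N:7]=[CH:4]/COC`, C4 holds one hydrogen, H9, and a double bond to N7, and you will find a formal charge on neither N7 nor C5. C9 keeps two hydrogens as a methylene end, and C9-C6 rises to a double bond. C10-C5 rises to a double bond as well, and C6-C10 drops to a single bond. Every barrier here is an electronic energy at B3LYP-D3(BJ)/def2-SVP; barriers are heights above the reactant at its lowest located minimum; a solvent model enters by single points alone, on the geometries optimised in the gas phase. In a conductor-like polarizable continuum model of acetonitrile this step's barrier is 16.5 kcal/mol; in the SMD (solvation model based on density) continuum model of acetonitrile it is 17.1 kcal/mol: a change of +0.6 kcal/mol. With 166 steps of this class counted, the median shift of the barrier is +0.6 kcal/mol; eight of ten lie between +0.5 kcal/mol and +0.8 kcal/mol; this step belongs to those counted and lies within that span. Turning to a further step of this class, its barrier in the conductor-like model of acetonitrile plus 0.6 kcal/mol stands for the one in the SMD model of acetonitrile; the margin that goes with the estimate is 0.2 kcal/mol, the farthest that the span runs from its median; that margin is on the change of model alone. For the step at hand, 16.5 kcal/mol plus 0.6 kcal/mol gives 17.1 kcal/mol, the very value computed in the SMD model of acetonitrile, to the tenth; had nothing been added, 0.6 kcal/mol would lie between the two.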